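Picture yourself in the forecaster's seat. What could it see? The two drawn structures, the list of bonds that change, and the method that was going to be used. What was hidden from it? Every number of the calculation. Here is the reactant, `[H]/N=[C:3](/[C:7](O)=[O:6])[C:4](=C)N`, and here is the product, `C=[C:4](N)[O:6][C:7](O)=[C:3]=N`.

Read the drawings with me. In the reactant C3 is the imine carbon. It carries the acid carbon C7 on one side and C4 on the other. C4 bears an amino group and a terminal methylene group. O6 is the doubly bonded oxygen on C7. Between the two drawings C3-C4 breaks and C4-O6 forms. In the product C4 is bonded to O6, and C3 has two double bonds, one to C7 and one to nitrogen. Which atoms take part? C3, C7, O6 and C4, so the reacting atoms close a ring of four.

Now the forecast. The forecaster reasoned that a shift over four centres should be costly. It argued that the migrating carbon would have to be partly bonded to both termini at once with poor overlap. It thought that charge separation could give the arrangement small support. The forecaster judged that the substituents on C4 and the hydroxyl group on C7 would help only slightly, and it expected a barrier of the size it knew from rearrangements over four centres. The forecaster pictured the product, with its cumulated double bonds and without the carbonyl bond, as the poorer side in energy, and it concluded that the transition state would be late. It expected C3-C4 to be stretched past its normal length while C4-O6 would still be somewhat long, and it guessed that the breaking bond would be the longer of the two.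

The saddle point and the energies are the RGD1 data set's: electronic energies at B3LYP-D3/TZVP in the gas phase, each side as the set optimised it. The set assigned the saddle point to this reaction with a trained classifier and reports no path followed from it at a DFT level. Bond orders (Wiberg, IAO basis) and IAO charges are ours, at B3LYP-D3(BJ)/def2-SVP on the set's geometries.

Begin with the geometry. How long is the new bond at the saddle point? The optimised structure has C4-O6 at 1.98 Å at the transition state. On this distance, the forecast of 1.95 Å for C4-O6 is 0.03 Å shorter than the calculated value and counts as a hit. And the bond that is given up? You find C3-C4 at 2.34 Å. The forecast of 2.10 Å for C3-C4 is 0.24 Å shorter than the calculated value.

Lengths are one measure, bond orders another. The bond-order analysis shows C4-O6 with a bond order of 0.33 and C3-C4 with a bond order of 0.26. Expressed as shares of each bond's change, C4-O6 stands at 33% of its change in bond order, and C3-C4 stands at 75% of its change in bond order. What do the two give as a mean? Here on average the two forming and breaking bonds stand at 54% of their change in bond order. As to where that places the saddle point between the two sides: the blind forecast that the transition state would be late does not hold: this is a central transition state.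

Last, the energies. The two sides are separated by a 49.8 kcal/mol reaction energy. For the way back there is a reverse barrier of 41.6 kcal/mol above the product. How high is the forward climb? The calculation finds a 91.4 kcal/mol barrier above the reactant. Set against that figure, the blind forecast of 55.0 kcal/mol for the barrier lies 36.4 kcal/mol under the calculated value.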